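Each reacting carbon of the tricarbonyl partner carries a carbonyl oxygen and stands next to a further carbonyl carbon, and each reacting carbon of the alkene carries two hydrogens and the double bond to its partner: `[CH2:1]=[CH2:4].NC(=O)[C:3](=O)[C:7](N)=O>>NC(=O)[C:3](=O)[CH2:4][CH2:1][C:7](N)=O`. Steps of two public data sets, computed anew, with the same pattern of forming, breaking and order-changing bonds between the same elements make up its class. One reactant, `[CH2:1]=[CH2:4]`, is ethene, with C1 and C4 as the two methylene ends of its double bond. The other, `NC(=O)[C:3](=O)[C:7](N)=O`, is an unbranched chain of three carbonyl carbons, with an amide group at either end and a ketone group in the middle. The middle carbon of the chain is C3, a ketone carbon bonded to its oxygen, to C7 and to the unlabelled carbon of one amide group. C7 is the carbon of the other amide group: it bears an oxygen and an amino group, and its third bond goes to C3. The bond between C3 and C7 therefore joins two carbonyl carbons. The nitrogens and the unlabelled amide carbon take no part in the bond changes as drawn. Four bonds change. C7-C3 breaks, and the chain opens between the ketone carbon and the amide carbon C7. C4-C3 forms and C1-C7 forms, two new carbon-carbon bonds, one to each end of the ethene unit, and C4-C1 drops to a single bond. At the saddle point the reacting atoms C1, C4, C3 and C7 form a ring of four atoms. The product, `N[C:7](=O)[CH2:1][CH2:4][C:3](=O)C(N)=O`, has two methylene groups linking C3 and C7: C3 remains a ketone carbon and now bears C4, and C7 remains an amide carbon and now bears C1. Electronic energies in the gas phase, barriers from the separated molecules; both levels on geometries from B3LYP-D3(BJ)/def2-SVP. This step's barrier reads 54.3 kcal/mol at B3LYP/def2-SVP and 47.7 kcal/mol at B3LYP-D3(BJ)/def2-SVP, a move by -6.6 kcal/mol. That move has a median of -7.1 kcal/mol in its class (189 steps computed alike) and runs from -8.6 kcal/mol to -5.6 kcal/mol in eight of ten: this step lies inside that span. For a next step of this class computed alike: add the class's median to the barrier at B3LYP/def2-SVP and allow for 1.5 kcal/mol: in eight of ten or more of these steps the sum lay that near the barrier at B3LYP-D3(BJ)/def2-SVP. For this step the sum is 47.2 kcal/mol and the barrier at B3LYP-D3(BJ)/def2-SVP 47.7 kcal/mol: 0.5 kcal/mol apart, within the allowance; taken as it is, the barrier at B3LYP/def2-SVP misses that at B3LYP-D3(BJ)/def2-SVP by 6.6 kcal/mol; this step is one of the 189 steps counted.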